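`C[C@H:6]1[O:3][CH:4]=[C:9]1F`

What has to be made and broken among O3, C4, C9 and C6 in `C[C@H:6]1[O:3][CH:4]=[C:9]1F>>C/[CH:6]=[C:9](\F)[CH:4]=[O:3]`? The step drawn here, read from left to right, is a four-electron ring opening of a 2H-oxete. The reactant, `C[C@H:6]1[O:3][CH:4]=[C:9]1F`, is a four-membered ring of O3, C4, C9 and C6, with its double bond between C4 and C9. Which link between atoms is gone on the product side? O3-C6 breaks, and the ring is open. Does any new pair of atoms become joined? None does: the remaining changes are changes of bond type between atoms that are already neighbours. O3-C4 rises to a double bond. C9-C6 rises to a double bond as well. C4-C9 drops to a single bond. The product, `C/[CH:6]=[C:9](\F)[CH:4]=[O:3]`, is an open-chain aldehyde with O3 as its carbonyl oxygen. What sits at the reacting atoms? C6 carries the methyl group and is a stereocentre as drawn in the reactant; C9 carries the fluorine. In the drawn product, the methyl group and the fluorine stand on the same side of the double bond C9-C6. The class is one in which one molecule becomes another; the level is B3LYP-D3(BJ)/def2-SVP in the gas phase, for geometries and harmonic frequencies too; each reaction energy is the difference between the reactant and the product, each at its lowest located minimum: what the product side has, less what the reactant side has; 298.15 K, every species an ideal gas at 1 atm. This step's reaction energy is -34.2 kcal/mol in electronic energy and -35.9 kcal/mol in free energy: a correction of -1.7 kcal/mol. The number of molecules stays the same, so translation and nearly all rotation carry over: the entropy term alone comes to -1.3 kcal/mol; beside the entropy term stands -0.4 kcal/mol of zero-point energy and thermal enthalpy. Whatever the class, over 14,077 computed steps in which one molecule becomes another, the largest with 26 non-hydrogen atoms, the middle one of the corrections is 0.0 kcal/mol; four in five stay between -1.7 kcal/mol and +2.8 kcal/mol; for a step whose class is not counted, that gives: the electronic reaction energy as it stands, margin 2.8 kcal/mol. Narrowed to this class (319 counted steps) the median correction is -1.3 kcal/mol and four in five fall between -2.0 kcal/mol and -0.7 kcal/mol; this step's own correction lies inside that range. The finer rule puts the reaction energy in free energy of a further step of the class at its electronic reaction energy less 1.3 kcal/mol, margin 0.7 kcal/mol (how far that range reaches from its median); such a margin covers the correction alone and says nothing of how accurate either reaction energy is. On this step the coarser rule adds nothing: -34.2 kcal/mol against -35.9 kcal/mol computed, 1.7 kcal/mol apart, inside the coarser rule's margin of 2.8 kcal/mol. With the class known, -34.2 kcal/mol less 1.3 kcal/mol comes to -35.5 kcal/mol, which leaves 0.4 kcal/mol to the computed -35.9 kcal/mol, inside the class's margin of 0.7 kcal/mol; here the class's rule comes nearer.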